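Question: for the rearrangement `C[C:6](C(O)[CH:3]([OH:2])[CH:4]=O)=[O:9]>>C[C:6](C(O)[CH:3]=[O:2])([OH:9])[CH:4]=O`, what do the structures alone suggest for the barrier, the stretched bonds and the look of the transition state, and what does the calculation give?

The forecaster pictured the step as a shift of the formyl group from one carbon to a ketone carbon, coupled with a proton handed from the hydroxyl oxygen to the ketone oxygen. The forecaster reasoned that nothing catalyses the step, so that one cyclic transition state would have to carry the whole rearrangement. It reasoned that the migrating carbon would have to be partly bonded to two carbons at once, so that a carbon-carbon single bond should weaken before the new one pays anything back. The proton relay between the two oxygens was expected to add a cost of its own. The forecaster thought the formyl group a reasonable migrating group, and it thought the hydroxyl oxygen would help by feeding electrons into the emerging carbonyl group. From these considerations the forecaster inferred its value for the barrier. The forecaster judged reactant and product to be close in energy, so it expected a central transition state. The breaking carbon-carbon bond should then be clearly stretched, and the proton was expected to sit roughly between its two oxygens.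

What the drawn structures show is this. The reactant is `C[C:6](=[O:9])C(O)[CH:3]([OH:2])[CH:4]=O` and the product is `C[C:6]([OH:9])([CH:4]=O)C(O)[CH:3]=[O:2]`. In the reactant H2 sits on O2, O2 sits on C3, and C3 carries the formyl carbon C4. C6 is the ketone carbon, bearing a methyl group and doubly bonded to O9. One further carbon, which bears a hydroxyl group of its own, stands between C3 and C6. In the product C6-C4 forms and O9-H2 forms, while C4-C3 breaks and O2-H2 breaks. C3-O2 rises to a double bond, and C6-O9 drops to a single bond. The reacting atoms form a ring of six atoms at the saddle point.

Geometry comes next. At the saddle point the calculation gives C6-C4 at 2.25 Å and O9-H2 at 1.06 Å and C4-C3 at 2.02 Å and O2-H2 at 1.48 Å at the transition state. To read these distances as bonding a convention is needed: charges are IAO charges and bond orders are Wiberg bond orders in the IAO basis, at B3LYP-D3(BJ)/def2-SVP on the data set's geometries. For the proton the calculation gives an O9-H2 bond order of 0.61 at the transition state and an O2-H2 bond order of 0.24. On the two bonds to H2: O2-H2 and O9-H2 are about equally far along at the transition state. For the migrating carbon the calculation gives a C4-C3 bond order of 0.41 at the transition state and a C6-C4 bond order of 0.26. On how far each of these has come: C4-C3 has made 57% of its change in bond order, and C6-C4 has made 27% of its change in bond order. Setting proton against carbon skeleton, at the transition state, C4-C3 is less advanced than O2-H2, and O9-H2 is further along than C6-C4 at the transition state. The two carbon-oxygen bonds of the ring show a C3-O2 bond order of 1.40 at the transition state and a C6-O9 bond order of 1.32. The overall figure is that on average the four forming and breaking bonds stand at 58% of their change in bond order.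

Now the energies, with their convention stated once: the level is B3LYP-D3/TZVP in the gas phase and the energies are given in electronic energy, unless something else is named; a barrier is counted from the reactant as the data set optimised it on its own. The energies are the RGD1 data set's own, at B3LYP-D3/TZVP; the set assigned the saddle point to this reaction with a trained classifier and reports no path followed from it at a DFT level; bond orders and charges are ours, at B3LYP-D3(BJ)/def2-SVP on the data set's geometries. For the forward direction the calculation gives a 58.3 kcal/mol barrier in electronic energy at B3LYP-D3/TZVP in the gas phase (above the reactant as the data set optimised it on its own). Between the two sides it gives a reaction energy of 4.5 kcal/mol in electronic energy at B3LYP-D3/TZVP in the gas phase (between the molecules of the two sides, each as the data set optimised it on its own). At this level the calculation makes the step more uphill than the forecaster's guess of close energies suggested. For the way back it gives a reverse barrier of 53.8 kcal/mol in electronic energy at B3LYP-D3/TZVP in the gas phase (above the product as the data set optimised it on its own).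

The verdicts follow, item by item. On the height of the barrier: the blind forecast of 36.0 kcal/mol for the barrier in electronic energy at B3LYP-D3/TZVP in the gas phase (above the reactant as the data set optimised it on its own) came out 22.3 kcal/mol too low. On the breaking carbon-carbon bond: the blind forecast of 1.95 Å for C4-C3 at the transition state came out 0.07 Å too short, which counts as a hit. On the breaking bond to the proton: the forecast of 1.25 Å for O2-H2 came out 0.23 Å too short. On the character of the saddle point: the blind forecast that the transition state would be central holds: the saddle point is central.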